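The ring drawn in `C[C:6]1=[C:9](C(F)(F)F)[C:3](=[O:5])[C:1](=[O:4])[O:10]1` has five atoms and carries a methyl group, a trifluoromethyl group and two adjacent carbonyl groups. The methyl group stands on C6 and the trifluoromethyl group on C9; C6 and C9 share the ring's carbon-carbon double bond. The carbonyl carbons are C3, with O5, and C1, with O4, and the ring oxygen O10 links C1 to C6. With labels, the step reads `C[C:6]1=[C:9](C(F)(F)F)[C:3](=[O:5])[C:1](=[O:4])[O:10]1>>C[C:6]([C:9](C(F)(F)F)=[C:3]=[O:5])=[O:10].[C-:1]#[O+:4]`. As drawn, from left to right, this step is a loss of carbon monoxide from a furan-2,3-dione to an alpha-oxoketene.

Which bonds are gone on the product side? Two bonds break, O10-C1 and C1-C3, and both of them end at C1. The ring opens at O10-C1, and C1 is cut away from the carbon chain at C1-C3.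

Does any new bond join atoms that were apart? None does: every bond on the product side links atoms already bonded in the ring. The change lies in the bonds that stay.

What becomes of C1 and O4? They stand alone as carbon monoxide, `[C-:1]#[O+:4]`, with a formal negative charge on C1 and a formal positive charge on O4. C1-O4 rises to a triple bond.

What becomes of the other atoms? They form the open chain `C[C:6](=[O:10])[C:9](=[C:3]=[O:5])C(F)(F)F`. O10-C6 rises to a double bond, which makes O10 a carbonyl oxygen on C6. C9-C6 drops to a single bond. C3-C9 rises to a double bond, and C3 becomes the central carbon of the ketene unit. C9, with its trifluoromethyl group, now stands between the ketene carbon C3 and the carbonyl carbon C6.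

Throughout this class one molecule becomes two; energies, geometries and harmonic frequencies alike come from B3LYP-D3(BJ)/def2-SVP, gas phase; a reaction energy here is the product side's energy less the reactant side's, taken between the separate, relaxed molecules of the two sides; each species counts as an ideal gas at 1 atm, 298.15 K. For this step the calculation gives a reaction energy of 21.5 kcal/mol in electronic energy and of 6.7 kcal/mol in free energy: its correction is -14.8 kcal/mol. The entropy term alone comes to -12.2 kcal/mol: two molecules move and turn freely where one did, and what was vibration is now free motion; zero-point energy and thermal enthalpy make up the other -2.6 kcal/mol of the correction. Over 8,144 computed steps of every class in which one molecule becomes two (up to 24 non-hydrogen atoms), the corrections centre on a median of -15.1 kcal/mol, with four in five between -17.1 kcal/mol and -13.3 kcal/mol; where no class is known, take 15.1 kcal/mol off the electronic reaction energy and keep a margin of 2.0 kcal/mol. The margin is too narrow for some kinds of splitting, though, which take off about 18 kcal/mol. Set apart as this class, 350 counted steps show a median correction of -15.7 kcal/mol, with -16.2 kcal/mol to -14.9 kcal/mol for four in five; this step lies over that range. To estimate the reaction energy in free energy of a further step of this class, take 15.7 kcal/mol off its electronic reaction energy and allow 0.8 kcal/mol, as far as that range reaches from the median; it is the correction's spread that the margin measures: how accurate the reaction energy is at this level is another matter. For this step the count of molecules alone leads to 6.4 kcal/mol, the calculation to 6.7 kcal/mol: a gap of 0.3 kcal/mol, inside the count's margin of 2.0 kcal/mol. With the class's median instead, 21.5 kcal/mol less 15.7 kcal/mol makes 5.8 kcal/mol, 0.9 kcal/mol away from the computed 6.7 kcal/mol, outside the class's margin of 0.8 kcal/mol; on this step the rule by the count of molecules is the closer of the two. B3LYP-D3(BJ)/def2-SVP puts this step's electronic reaction energy too high: on the same geometries ωB97M-V/def2-TZVP gives +13.9 kcal/mol.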